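`[CH2:4]=[S+:7][O-:9].C/[CH:8]=[CH:3]\c1cccc(C#N)c1`

Five atoms make up the ring in which the bonds change: C4, S7 and O9 of one partner, C3 and C8 of the other. The reaction as drawn is `[CH2:4]=[S+:7][O-:9].C/[CH:8]=[CH:3]\c1cccc(C#N)c1>>C[C@@H:8]1[O:9][S:7][CH2:4][C@@H:3]1c1cccc(C#N)c1`. The step drawn here, read from left to right, is a 1,3-dipolar cycloaddition of a sulfine (a thiocarbonyl oxide) to an alkene.

In `[CH2:4]=[S+:7][O-:9]` the methylene carbon C4 is double-bonded to S7, which carries a formal positive charge, and S7 is singly bonded to O9, which carries a formal negative charge. In `C/[CH:8]=[CH:3]\c1cccc(C#N)c1` a double bond joins C3 and C8, with the methyl group and the benzene ring standing cis across it. C8 bears the methyl group; C3 bears the benzene ring, whose cyano group stands meta to C3. Two bonds form, C4-C3 and O9-C8. The methylene carbon therefore meets the carbon that bears the benzene ring, and the oxygen meets the carbon that bears the methyl group. Read round the ring of `C[C@@H:8]1[O:9][S:7][CH2:4][C@@H:3]1c1cccc(C#N)c1`, the atoms run C3, C4, S7, O9, C8 and back to C3. S7 and O9 carry no formal charge in that ring, and C3 and C8 are stereocentres. C4-S7 drops to a single bond, and C3-C8 drops to a single bond.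

The changes along the path are followed by distances and bond orders, and the bond orders are of Wiberg's kind, in the IAO basis. For the energies, barriers are counted from the complex of the two partners; unless something else is named they are given in electronic energy, in the gas phase, at B3LYP-D3(BJ)/def2-SVP. The atoms to look at are C4 and C3 on one side, O9 and C8 on the other. 2% into the stretch of the path in which the bonds change, the electronic energy at B3LYP-D3(BJ)/def2-SVP in the gas phase stands at 8.8 kcal/mol above the complex of the two partners; C4-C3 is 2.75 Å long (bond order 0.05), O9-C8 is 2.57 Å long (0.06).

How high is the barrier? The calculation gives an 18.3 kcal/mol barrier in electronic energy above the complex of the two partners at B3LYP-D3(BJ)/def2-SVP in the gas phase. Right beside it stands a 25.3 kcal/mol barrier in electronic energy above the complex of the two partners at ωB97M-V/def2-TZVP//B3LYP-D3(BJ)/def2-SVP in the gas phase. Where does the transition state lie? The transition state lies at 44% of the stretch of the path in which the bonds change. Judged by how far the bond changes have come, the transition state is early. The path has a single stage.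

Attention now turns to the two bonds of the new ring, C4-C3 and O9-C8. 75% into the stretch of the path in which the bonds change, the electronic energy at B3LYP-D3(BJ)/def2-SVP in the gas phase stands at 0.9 kcal/mol above the complex of the two partners; C4-C3 is 1.84 Å long (bond order 0.82), O9-C8 is 1.87 Å long (0.70). At 75% of that stretch the path is not yet at its end: the energy there lies 34.2 kcal/mol above the minimum at the product end of the path. Across the step, the computed value is a -33.3 kcal/mol reaction energy in electronic energy between the minima at the two ends of the path at B3LYP-D3(BJ)/def2-SVP in the gas phase. A basis as small as def2-SVP describes oxidised sulfur poorly. With the geometries unchanged, a better level, ωB97M-V/def2-TZVP, gives this step a reaction energy of -29.2 kcal/mol.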